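The forecaster thought first of a carboxyl group shifting from one carbon to its neighbour. The reactant `C[CH:6]([C-:8]=[NH2+:9])[C:5](=O)O` is drawn with a formal negative charge on C8 and a formal positive charge on N9. C6 bears a methyl group, a hydrogen and the carboxyl carbon C5. In the product `C/[CH:6]=[C:8](/[C:5](=O)O)[NH2:9]` the carboxyl carbon sits on C8, nitrogen is drawn as a neutral amino group, and C6 and C8 share a double bond. Read off the drawings, C5-C8 forms and C5-C6 breaks, and C5, C6 and C8 make up a three-membered ring while the carboxyl carbon is on its way.

The forecaster reasoned that the negatively charged C8 would act as the nucleophile toward C5. It reasoned that the carbonyl of the migrating group could take up electron density in the bridged arrangement, which should make the shift easy. The forecaster judged the driving force to be large, since a charge-separated species would become a neutral conjugated one. A step with such a driving force was expected to have a transition state that looks like the reactant. The forming bond should then still be long at that point, while the breaking bond should be stretched only a little. The forecaster concluded that the bridge would be unsymmetrical and that the barrier would be fairly low.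

The geometry comes before the energies. The migrating carbon starts with C5-C6 at 1.52 Å at the reactant end of the path, and the optimised saddle point has C5-C6 at 1.70 Å at the transition state. On this breaking bond, the forecast of 1.85 Å for C5-C6 was 0.15 Å too long, which counts as a hit. The other side of the bridge is the new bond, for which the saddle point shows C5-C8 at 1.71 Å. The forecast of 2.10 Å for C5-C8 was 0.39 Å too long. The optimised product minimum has C5-C8 at 1.49 Å at the product end of the path. Side by side, C5-C8 at the transition state, 1.71 Å, and C5-C6, 1.70 Å, are about the same. The saddle point carries a single imaginary frequency of 498i cm-1, and of the stretching of the two forming and breaking bonds in the imaginary mode, C5-C8 makes up 65%.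

Lengths alone leave open how much bonding each contact holds. For what comes next, the charges are IAO charges and the bond orders are of Wiberg's kind, in the IAO basis, at B3LYP-D3(BJ)/def2-SVP. The analysis assigns a bond order of 0.60 for C5-C8 at the transition state and a bond order of 0.60 for C5-C6. Outside the pair that forms and breaks, the skeleton has a bond order of 1.23 for C8-C6 and a bond order of 1.43 for C8-N9. Set against the product values, C5-C8 has covered 59% of the way to its product bond order, whereas C5-C6 has covered 36% of the way to its product bond order. Averaged over the pair, the two forming and breaking bonds have made 48% of their change in bond order on average. Where the saddle point lies along the path is the next question: the blind forecast that the transition state would be early does not hold: the saddle point is central.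

The charges at the three ring atoms can be followed from the starting minimum. C8 carries a charge of -0.16 e on C8 at the reactant end of the path and a charge of -0.05 e on C8 at the transition state. For the carboxyl carbon the analysis yields a charge of 0.54 e on C5 at the reactant end of the path and a charge of 0.50 e on C5 at the transition state.

The energies remain. As a convention, energies are given in electronic energy at ωB97M-V/def2-TZVP//B3LYP-D3(BJ)/def2-SVP in the gas phase, unless something else is named, and a barrier is counted from the minimum at the reactant end of the path. Across the whole step the calculation finds a reaction energy in electronic energy between the minima at the two ends of the path at ωB97M-V/def2-TZVP//B3LYP-D3(BJ)/def2-SVP in the gas phase that comes to -36.9 kcal/mol. The height of the saddle point was evaluated with three functionals on one set of structures. The geometry level itself yields a 21.2 kcal/mol barrier in electronic energy above the minimum at the reactant end of the path at B3LYP-D3(BJ)/def2-SVP in the gas phase. A single point on the same structures returns a 22.7 kcal/mol barrier in electronic energy above the minimum at the reactant end of the path at M06-2X/def2-TZVP//B3LYP-D3(BJ)/def2-SVP in the gas phase. The reference functional places the saddle point at a 24.6 kcal/mol barrier in electronic energy above the minimum at the reactant end of the path at ωB97M-V/def2-TZVP//B3LYP-D3(BJ)/def2-SVP in the gas phase. As to that height, the blind forecast of 12.0 kcal/mol for the barrier in electronic energy above the minimum at the reactant end of the path at ωB97M-V/def2-TZVP//B3LYP-D3(BJ)/def2-SVP in the gas phase was 12.6 kcal/mol too low.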